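Which bonds have to be broken and made, label by label, when you read `COC(=O)[C@H]1[C@H](C(F)(F)F)[C@@H:2]2[CH:6]=[CH:8][C@H:5]1[N:1]=[N:3]2>>COC(=O)[C@H]1[C@H](C(F)(F)F)[CH:2]=[CH:6][CH:8]=[CH:5]1.[N:1]#[N:3]` from left to right? The step drawn here, read from left to right, is a retro-Diels-Alder loss of dinitrogen from the bridged adduct of an azine and an alkene or allene. Two bonds break, C5-N1 and N3-C2, and they are the two links that tie the nitrogen pair to the carbon skeleton. What is made? No atom pair unbonded on the left is bonded on the right; what you make is extra bond order between atoms already joined. N1-N3 rises to a triple bond. C2-C6 rises to a double bond, C5-C8 rises to a double bond, and C6-C8 drops to a single bond.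

What are the molecules? On the left you have one bicyclic molecule, `COC(=O)[C@H]1[C@H](C(F)(F)F)[C@@H:2]2[CH:6]=[CH:8][C@H:5]1[N:1]=[N:3]2`. C2 and C5 are its bridgeheads, and three bridges of two atoms each run between them: N1 and N3 with their double bond, C6 and C8 with theirs, and a saturated pair of ring carbons. On the right you have two molecules. The first, `COC(=O)[C@@H]1C=CC=C[C@H]1C(F)(F)F`, is a six-membered carbon ring with two double bonds joined through one single bond. The second, `N#N`, is dinitrogen, two atoms held by a triple bond.

What sits at the reacting atoms? C2 and C5 each carry one hydrogen on both sides of the arrow. Each is a stereocentre on the left and a doubly bonded ring carbon on the right. The trifluoromethyl group stands on the ring carbon next to C2, and the methyl ester group stands on the ring carbon next to C5.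

For both reaction energies the reactant side's energy is taken off the product side's: a difference between the separate, relaxed molecules of the two sides; geometries, harmonic frequencies and energies are all computed at B3LYP-D3(BJ)/def2-SVP in the gas phase; in this class one molecule becomes two; free energies are for ideal gases at 298.15 K, each species at 1 atm. A correction of -15.1 kcal/mol leads from this step's reaction energy of -35.0 kcal/mol in electronic energy to -50.1 kcal/mol in free energy. One molecule ends as two, so vibration has turned into free motion: the entropy term alone comes to -12.8 kcal/mol; zero-point energy and thermal enthalpy make up the other -2.3 kcal/mol of the correction. Leaving the class aside and counting all 8,144 computed steps in which one molecule becomes two, none larger than 24 non-hydrogen atoms, around a median of -15.1 kcal/mol, four in five of the corrections lie from -17.1 kcal/mol to -13.3 kcal/mol; where no class is known, take 15.1 kcal/mol off the electronic reaction energy and keep a margin of 2.0 kcal/mol. That margin comes from the steps counted, most of which lose a small molecule, and does not hold for every class: many steps that split a molecule take off about 18 kcal/mol. In this one class 538 steps are counted: median correction -15.3 kcal/mol, four fifths of them between -15.8 kcal/mol and -14.9 kcal/mol; this step lies inside that range. With the class known, take 15.3 kcal/mol off a further step's electronic reaction energy to get the one in free energy, with a margin of 0.5 kcal/mol (how far that range reaches from its median); a margin here is on the correction alone, not on the reaction energy's own accuracy. On this step the rule by the count of molecules gives -50.1 kcal/mol, which is the computed value to the tenth. With the class known, -35.0 kcal/mol less 15.3 kcal/mol comes to -50.3 kcal/mol, which leaves 0.2 kcal/mol to the computed -50.1 kcal/mol, inside the class's margin of 0.5 kcal/mol; the nearer estimate is the coarser one.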